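`Clc1c[c:1]([N:9]=[N+:7]=[N-:2])[n:8]cn1`

The six-membered ring of the reactant holds four carbons and two nitrogens, and two groups stand on its carbons: a chlorine atom and an azide group. The azide group is an unbranched chain of three nitrogens, attached to the ring at C1 through N9; the central atom N7 bears a formal positive charge and the terminal atom N2 a formal negative one. Next to C1 in the ring stands the nitrogen N8. The other ring neighbour of C1 is a carbon bearing hydrogen, and the chlorine stands on the carbon beyond it. As drawn, N2 is bonded to N7 alone, while N8 is bonded to C1 and to the ring carbon between the two ring nitrogens.

The reaction as drawn is `Clc1c[c:1]([N:9]=[N+:7]=[N-:2])[n:8]cn1>>Clc1c[c:1]2[n:9][n:7][n:2][n:8]2cn1`. As drawn, from left to right, this step is an azide-tetrazole ring closure. One new bond is drawn, N8-N2, and nothing breaks. The chain and the ring share C1, so this bond closes a five-membered ring of C1, N9, N7, N2 and N8, with four nitrogens and one carbon. The new ring shares C1 and N8 with the six-membered ring, which stays whole. In the product N2 has two neighbours, N7 and N8, and N8 has three. The product as drawn carries no formal charges, and the chlorine stays on its carbon. Reactant and product hold the same atoms.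

The charges are IAO charges and the bond orders are of Wiberg's kind, in the IAO basis. Energies are given in electronic energy at B3LYP-D3(BJ)/def2-SVP in the gas phase, unless something else is named, and a barrier is counted from the minimum at the reactant end of the path. The bond to watch along the path is N8-N2. At 2% of the stretch of the path in which the bonds change the electronic energy at B3LYP-D3(BJ)/def2-SVP in the gas phase is 14.8 kcal/mol above the minimum at the reactant end of the path, with N8-N2 at 2.44 Å (bond order 0.09). The path has a single stage. Where does the transition state lie? The transition state lies at 52% of the stretch of the path in which the bonds change. How high is the barrier? The calculation finds a barrier in electronic energy above the minimum at the reactant end of the path at B3LYP-D3(BJ)/def2-SVP in the gas phase that comes to 22.3 kcal/mol. Beside it stands a barrier in electronic energy above the minimum at the reactant end of the path at ωB97M-V/def2-TZVP//B3LYP-D3(BJ)/def2-SVP in the gas phase that comes to 21.7 kcal/mol. How far has the bond change come at the transition state? Judged by how far the bond change has come at the transition state, 41% (under 40% early, over 60% late), the transition state is central; the per cent of the stretch says where it lies on the way, which is another measure. At which point of the stretch is the new bond half changed? N8-N2 is half changed at 60% of the stretch of the path in which the bonds change. The bond to look at again is N8-N2. At 97% of the stretch of the path in which the bonds change the electronic energy at B3LYP-D3(BJ)/def2-SVP in the gas phase is 10.1 kcal/mol above the minimum at the reactant end of the path, with N8-N2 at 1.44 Å (bond order 1.08). At 97% of that stretch the path is not yet at its end: the energy there lies 3.7 kcal/mol above the minimum at the product end of the path. The step comes with a 6.4 kcal/mol reaction energy in electronic energy between the minima at the two ends of the path at B3LYP-D3(BJ)/def2-SVP in the gas phase.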